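Both reactions start from the same dipole, `[CH2:3]=[NH+:8][CH2-:7]`, in which the end carbons C3 and C7 are both joined to the nitrogen N8. One partner is the alkene `C[C:2](C1CCCC1)=[CH2:4]`, and the step is drawn as `[CH2:3]=[NH+:8][CH2-:7].C[C:2](C1CCCC1)=[CH2:4]>>C[C@@:2]1(C2CCCC2)[CH2:7][NH:8][CH2:3][CH2:4]1`. The other partner is the alkene `COC(OC)[C:2](C)=[CH2:4]`, and that step is drawn as `[CH2:3]=[NH+:8][CH2-:7].COC(OC)[C:2](C)=[CH2:4]>>COC(OC)[C@:2]1(C)[CH2:7][NH:8][CH2:3][CH2:4]1`. Each alkene carries a methyl group on C2 and only hydrogens on C4. The one change is the second group on C2: a cyclopentyl group in one member, a dimethoxymethyl group in the other. That group sits directly on an atom that gains a bond. Two bonds form in each member, C7-C2 and C3-C4, and C2, C7, N8, C3 and C4 end up in a ring of five atoms.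

The forecaster reasoned that this dipole would be nucleophilic in character. A cyclopentyl group should donate weakly into the alkene and keep the barrier on the higher side. The two oxygens of the acetal carbon should withdraw electron density from C2 and C4 and lower the acceptor orbital of the alkene. The forecaster thought that one acetal oxygen could also attract the proton on the nitrogen of the dipole. The forecaster expected the lower barrier for the dimethoxymethyl member, and it guessed the size of the gap as well.

From here on, the level is ωB97M-V/def2-TZVP//B3LYP-D3(BJ)/def2-SVP in the gas phase, the energies are given in electronic energy and a barrier is counted from the separated molecules, unless something else is named. On the direction of the effect, the blind forecast that the dimethoxymethyl member would have the lower barrier holds: the barrier in electronic energy above the separated molecules at ωB97M-V/def2-TZVP//B3LYP-D3(BJ)/def2-SVP in the gas phase for the cyclopentyl member, 3.0 kcal/mol, is higher than that for the dimethoxymethyl member, -0.4 kcal/mol. The blind forecast of 2.5 kcal/mol for the gap by which the dimethoxymethyl member would lie below the other, both barriers taken in electronic energy above the separated molecules at ωB97M-V/def2-TZVP//B3LYP-D3(BJ)/def2-SVP in the gas phase, came out 0.9 kcal/mol too small, which counts as a hit. Stated plainly as a computed difference, the barrier in electronic energy above the separated molecules at ωB97M-V/def2-TZVP//B3LYP-D3(BJ)/def2-SVP in the gas phase of the cyclopentyl member lies 3.4 kcal/mol above that of the dimethoxymethyl member.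

Each transition state is endo, its reacting atoms forming a ring of five. The varied group stands on C2. The bond to ask about next is C7-C2. C7-C2 at the transition state of the cyclopentyl member, 2.47 Å, is shorter than that bond at the transition state of the dimethoxymethyl member, 2.52 Å. Where progress along a bond is discussed, bond orders are Wiberg bond orders in the IAO basis, at B3LYP-D3(BJ)/def2-SVP. Turning to the bond at C4, the two members are about the same in the C3-C4 distance, the mean share of their change in bond order that the two forming bonds have made and the synchronicity, all at the transition state. Bond by bond, C3-C4 and C7-C2 are about equally far along at the transition state of the cyclopentyl member, and C3-C4 and C7-C2 are about equally far along at the transition state of the dimethoxymethyl member. As for the position on the path, the transition state is early in both members.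

At the end of the step, the reaction energy in electronic energy between the separate, relaxed molecules of the two sides at ωB97M-V/def2-TZVP//B3LYP-D3(BJ)/def2-SVP in the gas phase for the cyclopentyl member, -71.2 kcal/mol, is higher than that for the dimethoxymethyl member, -72.5 kcal/mol. As a final comparison, the barrier in electronic energy above the separated molecules at B3LYP-D3(BJ)/def2-SVP in the gas phase for the cyclopentyl member, 0.7 kcal/mol, is higher than that for the dimethoxymethyl member, -3.0 kcal/mol.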